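A: Here is the step as drawn: `C[C:4]#[N+:10][N-:7]/[C:6](C)=[C:2](/F)[CH3:9]>>C/[CH:4]=[N:10]/[N:7]=[C:6](/C)[C:2](F)=[CH2:9]`. C4 carries a methyl group and is triply bonded to N10. N10 is joined to N7, and N7 to the vinyl carbon C6. C6 bears a second methyl group and a double bond to C2. C2 carries a fluorine and the methyl group whose carbon is C9.

B: Which bonds have to change?

A: H9 travels from C9 to C4, along a chain that runs through C2, C6, N7 and N10. H9-C9 breaks and H9-C4 forms. C9-C2 rises to a double bond, C2-C6 drops to a single bond, C6-N7 rises to a double bond, and N10-C4 drops to a double bond. The step drawn here, read from left to right, is a [1,6] shift of hydrogen from a methyl group, cis to the dipole on the far carbon of the vinyl group, to the nitrile carbon of an N-vinyl nitrile imine, giving an azine. This shift is one of two rival steps of this nitrile imine, and this calculation does not show it to beat the other, ring closure to a 4H-pyrazole.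

B: That leaves the open questions. Where is H9 at the saddle point? Does one carbon hold it tighter than the other? And does the chain change along with the hydrogen's move, or in a separate stage?

A: Take the distances. In the reactant, the calculation has H9-C9 at 1.10 Å at the reactant end of the path, and in the product, H9-C4 at 1.10 Å at the product end of the path. The optimised saddle point has lengths of 1.38 Å for H9-C4 and 1.36 Å for H9-C9 at the transition state.

B: How does the motion divide between the two carbons?

A: The saddle point has a single imaginary frequency of 1337i cm-1. Of the stretching of the two forming and breaking bonds in the imaginary mode, H9-C4 makes up 48%.

B: And in terms of bonding, how far has each bond come?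

A: By bond order is meant the Wiberg bond order in the IAO basis, by charge the IAO charge, at B3LYP-D3(BJ)/def2-SVP. The saddle point carries a bond order of 0.43 for H9-C4 at the transition state and a bond order of 0.49 for H9-C9. H9-C4 stands at 47% of its change in bond order, and H9-C9 stands at 49% of its change in bond order. H9-C9 and H9-C4 are about equally far along at the transition state.

B: N10-N7 is drawn single on both sides. What does it carry at the saddle point?

A: The computed structure has a bond order of 1.39 for N10-N7 at the transition state. Along the carbon end of the chain, the same structure has a bond order of 1.28 for C9-C2 and a bond order of 1.44 for C2-C6.

B: Does H9 travel as a proton? What charge does it carry?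

A: H9 goes from a charge of 0.14 e on H9 at the reactant end of the path to a charge of 0.13 e on H9 at the transition state.

B: Where does the saddle point lie between the two ends, and what does the path look like?

A: The saddle point is central, and the path runs in one stage.

B: How high is the barrier, then, and does the height depend on the functional?

A: The level is ωB97M-V/def2-TZVP//B3LYP-D3(BJ)/def2-SVP in the gas phase, the energies are given in electronic energy and a barrier is counted from the minimum at the reactant end of the path, unless something else is named. Keeping the structures of the saddle point and of the minima on both sides as B3LYP-D3(BJ)/def2-SVP gave them, the barrier in electronic energy above the minimum at the reactant end of the path in the gas phase is 19.8 kcal/mol at B3LYP-D3(BJ)/def2-SVP, 18.9 kcal/mol at PBE0-D3(BJ)/def2-SVP, 21.3 kcal/mol at ωB97X-D/def2-SVP, 21.9 kcal/mol at ωB97X-D/def2-TZVP and 22.3 kcal/mol at ωB97M-V/def2-TZVP.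

B: What happens with a continuum medium around the molecule?

A: At B3LYP-D3(BJ)/def2-SVP, in electronic energy, the SMD (solvation model based on density) continuum model of acetonitrile in place of the gas phase moves the barrier, counted from the reactant at its lowest located minimum, by 0.0 kcal/mol: the two values count as about the same.

B: Where does the step end?

A: The path closes with a reaction energy that comes to -29.5 kcal/mol between the minima at the two ends of the path, in electronic energy at ωB97M-V/def2-TZVP//B3LYP-D3(BJ)/def2-SVP in the gas phase.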